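Two bonds have to break in `CC(C)(C)[C:6]1=[CH:2][C@H:1]2[CH:8]=[CH:7][C@@H:3]1[CH2:4][CH2:5]2>>CC(C)(C)[c:6]1[cH:2][cH:1][cH:8][cH:7][cH:3]1.[CH2:4]=[CH2:5]`: C1-C5 and C3-C4. No new bond between unlinked atoms has to form. I read the reactant next. C1 and C3 are the two bridgeheads, and three two-carbon bridges join them. One bridge is C2 and C6, with a double bond, and C6 carries the tert-butyl group. One is C8 and C7, also with a double bond. The third is C5 and C4, two methylene carbons. That third bridge is the one that leaves. C4-C5 rises to a double bond, and the departing piece is `C=C`. The six atoms C1, C2, C6, C3, C7 and C8 stay behind as the ring of `CC(C)(C)[c:6]1[cH:2][cH:1][cH:8][cH:7][cH:3]1`, and the tert-butyl group stays on C6.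

As drawn, from left to right, this step is a retro-Diels-Alder loss of an alkene from a bicyclooctadiene to an arene.

I have one saddle point for this step, and I want to pin down what I call its barrier. How high is it? How far does the number move when I keep the structures and change the level? Does a continuum medium move it? Where does the step end in energy?

I fix my convention now: barriers are counted from the reactant at its lowest located minimum; unless something else is named they are given in electronic energy, in the gas phase, at ωB97M-V/def2-TZVP//B3LYP-D3(BJ)/def2-SVP. The climb for this step comes out as a 36.7 kcal/mol barrier in electronic energy above the reactant at its lowest located minimum at ωB97M-V/def2-TZVP//B3LYP-D3(BJ)/def2-SVP in the gas phase.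

Now I keep the geometries and change only the level. With the saddle point and the minima on both sides kept as optimised at B3LYP-D3(BJ)/def2-SVP, the barrier in electronic energy above the reactant at its lowest located minimum in the gas phase comes to 30.3 kcal/mol at B3LYP-D3(BJ)/def2-SVP, 27.6 kcal/mol at B3LYP-D3(BJ)/def2-TZVP, 39.3 kcal/mol at ωB97X-D/def2-SVP, 36.9 kcal/mol at ωB97X-D/def2-TZVP and 36.7 kcal/mol at ωB97M-V/def2-TZVP.

I take each shift against the level of the geometry itself. I begin with the same functional in the larger basis. Set against B3LYP-D3(BJ)/def2-SVP, B3LYP-D3(BJ)/def2-TZVP//B3LYP-D3(BJ)/def2-SVP lowers the barrier, counted from the reactant at its lowest located minimum, by 2.7 kcal/mol, both in electronic energy in the gas phase.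

I switch functional and keep the smaller basis. Set against B3LYP-D3(BJ)/def2-SVP, ωB97X-D/def2-SVP//B3LYP-D3(BJ)/def2-SVP raises the barrier, counted from the reactant at its lowest located minimum, by 9.0 kcal/mol, both in electronic energy in the gas phase.

I keep that functional and take the larger basis. Set against B3LYP-D3(BJ)/def2-SVP, ωB97X-D/def2-TZVP//B3LYP-D3(BJ)/def2-SVP raises the barrier, counted from the reactant at its lowest located minimum, by 6.6 kcal/mol, both in electronic energy in the gas phase.

The medium comes last, and I go through one solvent with both models. Going from the gas phase to a conductor-like polarizable continuum model of acetonitrile at B3LYP-D3(BJ)/def2-SVP, in electronic energy, moves the barrier, counted from the reactant at its lowest located minimum, by 0.5 kcal/mol, which counts as about the same. The second model is next. Going from the gas phase to the SMD (solvation model based on density) continuum model of acetonitrile at B3LYP-D3(BJ)/def2-SVP, in electronic energy, moves the barrier, counted from the reactant at its lowest located minimum, by 0.0 kcal/mol, which counts as about the same.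

I turn to the other solvent in the same way. Going from the gas phase to a conductor-like polarizable continuum model of toluene at B3LYP-D3(BJ)/def2-SVP, in electronic energy, moves the barrier, counted from the reactant at its lowest located minimum, by 0.3 kcal/mol, which counts as about the same. Again the second model comes next. Going from the gas phase to the SMD (solvation model based on density) continuum model of toluene at B3LYP-D3(BJ)/def2-SVP, in electronic energy, moves the barrier, counted from the reactant at its lowest located minimum, by 0.5 kcal/mol, which counts as about the same.

That leaves the end of the path. The step has a -5.1 kcal/mol reaction energy in electronic energy between the minima at the two ends of the path at B3LYP-D3(BJ)/def2-SVP in the gas phase. The calculation also finds a -0.5 kcal/mol reaction energy in electronic energy between the minima at the two ends of the path at ωB97M-V/def2-TZVP//B3LYP-D3(BJ)/def2-SVP in the gas phase.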